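`C/[CH:1]=[C:6](\C)O[C:8](=O)[NH:2]N`

Four atoms, C1, C6, C8 and N2, make up the ring in which the bonds change at the saddle point of this step: `C/[CH:1]=[C:6](\C)O[C:8](=O)[NH:2]N>>C[CH:1]([C:6]1(C)O[C:8]1=O)[NH:2]N`. The steps of one class all share one pattern of changing bonds between the same elements; in this step a carbon-carbon bond forms, a carbon-nitrogen bond forms, a carbon-nitrogen bond breaks and a carbon-carbon double bond becomes a single bond; the members are steps that start from one molecule, taken from two public data sets and computed anew. The class takes in which changing bonds share an atom and leaves out all else in a structure; in size the members go up to 10 non-hydrogen atoms.

The reactant is a single open chain. C1 carries a methyl group and one hydrogen, and it is double-bonded to C6. C6 carries a second methyl group and an oxygen, and that oxygen links it to C8, a carbonyl carbon. C8 also bears N2, which has one hydrogen and an amino group on it. In the step the N2-C8 bond breaks. The N2-C1 bond forms, and so does the C8-C6 bond. C6-C1 drops to a single bond. New in the product is a three-membered ring of C6, the oxygen and C8. C6 now bears a methyl group, the ring oxygen, C8 and C1, and no hydrogen. C8 bears the ring oxygen, its carbonyl oxygen and C6, with no nitrogen on it. C1 bears its methyl group, its hydrogen, C6 and N2, and N2 now hangs from C1 with its hydrogen and amino group.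

One level throughout, B3LYP-D3(BJ)/def2-SVP, gas phase, geometries and harmonic frequencies included; in this class one molecule passes through the saddle point; each barrier is taken from the minimum at the reactant end of the path. Zero-point energy is what a molecule's vibrations keep at absolute zero; a barrier takes in its change from starting point to saddle point. In electronic energy the barrier is 76.8 kcal/mol, with zero-point energy 75.3 kcal/mol: this step's correction comes to -1.5 kcal/mol. Counted over 180 of the class's steps, the correction has a median of -2.0 kcal/mol; the middle four fifths reach from -3.8 kcal/mol to -1.2 kcal/mol; the step told here lies inside that range. Taking 2.0 kcal/mol off the electronic barrier of each of these steps gave the one with zero-point energy to within 1.8 kcal/mol in at least four cases in five: the margin to keep. Applied here the rule yields 74.8 kcal/mol, the calculation 75.3 kcal/mol; that leaves 0.5 kcal/mol, which is inside the margin.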